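Take the bonds you have to make and break, and read them off the labelled atoms in this reaction: `Fc1ccc([C:4]#[N+:1][O-:6])cc1.C/[CH:3]=[CH:2]/Cl>>C[C@H:3]1[O:6][N:1]=[C:4](c2ccc(F)cc2)[C@@H:2]1Cl`. The step drawn here, read from left to right, is a 1,3-dipolar cycloaddition of a nitrile oxide to an alkene. Two bonds form: C4-C2 and O6-C3. What is each molecule on the left? In the nitrile oxide, C4 is triple-bonded to N1, N1 bears a formal plus charge, and O6 bears a formal minus charge. C4 also carries a benzene ring with fluorine para to it. The alkene has its double bond between C2 and C3. C2 carries a chlorine and a hydrogen, C3 carries a methyl group and a hydrogen, and the chlorine and methyl group are drawn trans. What changes in the bonds already there? C2-C3 drops to a single bond, and C4-N1, triple on the left, is drawn double on the right. No bond breaks outright in the drawing. And what stands on the right? You get one neutral molecule built on a five-membered ring of O6, N1, C4, C2 and C3. Both C2 and C3 are drawn as stereocentres.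

All energies are electronic energies in the gas phase; reaction energies are differences between the separate, relaxed molecules of the two sides; one set of geometries, optimised at B3LYP-D3(BJ)/def2-SVP, serves both levels. The reaction energy of this step is -46.3 kcal/mol at M06-2X/def2-TZVP, -50.6 kcal/mol at ωB97M-V/def2-TZVP: a shift of -4.3 kcal/mol. Over 1,539 counted steps of this class, the shift has its median at -4.3 kcal/mol; -5.1 kcal/mol to -3.3 kcal/mol holds eight of ten; this step is among those counted and lies inside that span. As to a further step of the class, the reaction energy at ωB97M-V/def2-TZVP is estimated as the one at M06-2X/def2-TZVP less 4.3 kcal/mol, usually to within 1.0 kcal/mol (how far the span above reaches from its median); that margin is on the change of level alone. Worked on this step, -46.3 kcal/mol less 4.3 kcal/mol makes -50.6 kcal/mol: the value at ωB97M-V/def2-TZVP, to the tenth.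

How often such an estimate holds was counted on some computed cases of the class; for further cases it may hold less often.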